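What is the barrier of the step `COC[C:7]#[N+:3][N-:4][C:2](C(F)(F)F)=[CH2:8]>>COC[C:7]1=[N:3][N:4]=[C:2](C(F)(F)F)[CH2:8]1`, and from where is that barrier counted?

C7 carries a methoxymethyl group and is joined to N3 by a triple bond. N3 bears a formal positive charge, and its neighbour N4 bears a formal negative charge. C2 is bonded to N4, carries a trifluoromethyl group and is joined by a double bond to C8, a methylene end. As drawn, C7-C8 forms, C7-N3 drops to a double bond, C2-C8 drops to a single bond and N4-C2 rises to a double bond. The product `COCC1=NN=C(C(F)(F)F)C1` holds a five-membered ring.

As drawn, from left to right, this step is a 1,5-electrocyclisation of an N-vinyl nitrile imine.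

How high is the barrier of this step? Which starting point does the number refer to? How does it move with the level of theory and with the medium?

Unless the sentence names something else, read every energy as electronic energy at ωB97M-V/def2-TZVP on geometries from B3LYP-D3(BJ)/def2-SVP in the gas phase and every barrier as measured from the reactant at its lowest located minimum. On that footing, the step has a 14.5 kcal/mol barrier at ωB97M-V/def2-TZVP//B3LYP-D3(BJ)/def2-SVP in the gas phase, in electronic energy, above the reactant at its lowest located minimum.

The path also has a minimum of its own on the reactant side, and this is a starting point as well. Counted from there, the step has a 15.3 kcal/mol barrier at ωB97M-V/def2-TZVP//B3LYP-D3(BJ)/def2-SVP in the gas phase, in electronic energy, above the minimum at the reactant end of the path.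

Now the level of theory, with the structures held as they are. Here, with the saddle point and the minima on both sides kept as optimised at B3LYP-D3(BJ)/def2-SVP, the barrier in electronic energy above the reactant at its lowest located minimum in the gas phase comes to 19.0 kcal/mol at B3LYP-D3(BJ)/def2-SVP, 18.5 kcal/mol at B3LYP/6-31G(d), 18.0 kcal/mol at M06-2X/6-311+G(d,p), 16.6 kcal/mol at PBE0-D3(BJ)/def2-TZVP and 14.5 kcal/mol at ωB97M-V/def2-TZVP.

Take the level of the geometries as the reference. Against it, from B3LYP-D3(BJ)/def2-SVP to B3LYP/6-31G(d)//B3LYP-D3(BJ)/def2-SVP the barrier, counted from the reactant at its lowest located minimum, moves by 0.5 kcal/mol: the two values count as about the same; both barriers are in electronic energy in the gas phase. On the same reference, from B3LYP-D3(BJ)/def2-SVP to PBE0-D3(BJ)/def2-TZVP//B3LYP-D3(BJ)/def2-SVP the barrier, counted from the reactant at its lowest located minimum, falls by 2.4 kcal/mol; both barriers are in electronic energy in the gas phase.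

The last thing varied is the medium, with two solvents in two continuum models each. For the polar nitrile solvent, the barrier, counted from the reactant at its lowest located minimum, falls by 1.7 kcal/mol on the way from the gas phase into a conductor-like polarizable continuum model of acetonitrile, at B3LYP-D3(BJ)/def2-SVP, in electronic energy. With its other model, the barrier, counted from the reactant at its lowest located minimum, falls by 1.6 kcal/mol on the way from the gas phase into the SMD (solvation model based on density) continuum model of acetonitrile, at B3LYP-D3(BJ)/def2-SVP, in electronic energy. Now the aromatic hydrocarbon solvent: the barrier, counted from the reactant at its lowest located minimum, moves by 0.9 kcal/mol on the way from the gas phase into a conductor-like polarizable continuum model of toluene, at B3LYP-D3(BJ)/def2-SVP, in electronic energy: the two values count as about the same. With its other model, the barrier, counted from the reactant at its lowest located minimum, moves by 0.4 kcal/mol on the way from the gas phase into the SMD (solvation model based on density) continuum model of toluene, at B3LYP-D3(BJ)/def2-SVP, in electronic energy: the two values count as about the same.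

Where does the step lead in energy? The step has a reaction energy of -36.0 kcal/mol at B3LYP-D3(BJ)/def2-SVP in the gas phase, in electronic energy, between the minima at the two ends of the path. It also has a reaction energy of -47.1 kcal/mol at ωB97M-V/def2-TZVP//B3LYP-D3(BJ)/def2-SVP in the gas phase, in electronic energy, between the minima at the two ends of the path.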